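What sits on the reacting atoms? The step as drawn is `COC(=O)[c:5]1[cH:11][cH:13][c:3]([O:9][CH2:2]/[CH:1]=[CH:12]/C)[cH:10][cH:7]1>>COC(=O)[C:5]1=[CH:11][C@@H:13]([C@H:12](C)[CH:1]=[CH2:2])[C:3](=[O:9])[CH:10]=[CH:7]1`. O9 links ring carbon C3 to the methylene carbon C2. C1 and C12 carry the chain's double bond, and C12 bears a methyl group. C13, next to C3 in the ring, bears hydrogen, and the ester group stands on C5, across the ring from C3.

What has to change? C13-C12 forms and O9-C2 breaks. C3-O9 rises to a double bond, C2-C1 rises to a double bond, and C1-C12 drops to a single bond. As drawn, from left to right, this step is a Claisen-type [3,3]-sigmatropic rearrangement of an allyl vinyl or allyl aryl ether, sulfide or amine. Six of the labelled atoms form the ring of the transition state, and they lie as a chair.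

How high should the climb be? The forecaster reasoned that the ring would partly give up its aromatic stabilisation at the saddle point. The forecaster thought that the methyl group on C12 should push the barrier up. It reasoned that the ester group should do likewise, on the mistaken premise that this group disfavours charge separation between the two fragments, when an acceptor para to O9 in fact stabilises negative charge on the aryloxy fragment. The forecaster concluded that the barrier should stand above that of the parent ether.

And the end of the step? The forecaster reasoned that the lost ring stabilisation would be set against a new carbon-oxygen double bond and a new carbon-carbon single bond. It thought that moving the double bond to the chain's terminal position should cost energy. The forecaster concluded that the step should end uphill.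

Which number is meant, though? Unless something else is named, barriers are counted from the reactant at its lowest located minimum and given in electronic energy, in the gas phase, at ωB97M-V/def2-TZVP//B3LYP-D3(BJ)/def2-SVP. The saddle point stands at a 40.1 kcal/mol barrier at ωB97M-V/def2-TZVP//B3LYP-D3(BJ)/def2-SVP in the gas phase, in electronic energy, above the reactant at its lowest located minimum. On the height itself, the blind forecast of 33.0 kcal/mol for the barrier in electronic energy above the reactant at its lowest located minimum at ωB97M-V/def2-TZVP//B3LYP-D3(BJ)/def2-SVP in the gas phase turned out 7.1 kcal/mol too low.

What happens once the nuclei are allowed to vibrate? Zero-point energy is the vibrational energy that a molecule keeps even at its lowest level. With that term in place, the calculation has a 38.5 kcal/mol barrier at ωB97M-V/def2-TZVP//B3LYP-D3(BJ)/def2-SVP in the gas phase, in electronic energy with zero-point energy, above the reactant at its lowest located minimum. Enthalpy comes next, with a 38.2 kcal/mol barrier at ωB97M-V/def2-TZVP//B3LYP-D3(BJ)/def2-SVP in the gas phase, in enthalpy, above the reactant at its lowest located minimum. Free energy brings a 39.7 kcal/mol barrier at ωB97M-V/def2-TZVP//B3LYP-D3(BJ)/def2-SVP in the gas phase, in free energy (harmonic, 1 atm), above the reactant at its lowest located minimum. The low modes are a choice as well, and the treatment after Grimme yields a 39.2 kcal/mol barrier at ωB97M-V/def2-TZVP//B3LYP-D3(BJ)/def2-SVP in the gas phase, in free energy (low modes after Grimme, 1 atm), above the reactant at its lowest located minimum. A change of standard state brings a 39.7 kcal/mol barrier at ωB97M-V/def2-TZVP//B3LYP-D3(BJ)/def2-SVP in the gas phase, in free energy (harmonic, 1 M), above the reactant at its lowest located minimum and a 39.2 kcal/mol barrier at ωB97M-V/def2-TZVP//B3LYP-D3(BJ)/def2-SVP in the gas phase, in free energy (low modes after Grimme, 1 M), above the reactant at its lowest located minimum.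

From where is the count taken? The path has a starting point of its own, and from it the climb comes to a 40.0 kcal/mol barrier at ωB97M-V/def2-TZVP//B3LYP-D3(BJ)/def2-SVP in the gas phase, in electronic energy, above the minimum at the reactant end of the path.

Where does the step lead? The path has a 17.1 kcal/mol reaction energy at B3LYP-D3(BJ)/def2-SVP in the gas phase, in electronic energy, between the minima at the two ends of the path. It also has a 14.5 kcal/mol reaction energy at ωB97M-V/def2-TZVP//B3LYP-D3(BJ)/def2-SVP in the gas phase, in electronic energy, between the minima at the two ends of the path. The product stands at a 12.5 kcal/mol reaction energy at ωB97M-V/def2-TZVP//B3LYP-D3(BJ)/def2-SVP in the gas phase, in electronic energy, between the reactant and the product, each at its lowest located minimum. The blind forecast of 2.0 kcal/mol for the reaction energy in electronic energy between the reactant and the product, each at its lowest located minimum at ωB97M-V/def2-TZVP//B3LYP-D3(BJ)/def2-SVP in the gas phase turned out 10.5 kcal/mol too low.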